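`Fc1cccc([N+:7]([CH-:5][CH:9]=[CH2:6])=[CH2:1])c1`

Three groups sit on the nitrogen N7 of the reactant `Fc1cccc([N+:7]([CH-:5][CH:9]=[CH2:6])=[CH2:1])c1`: a phenyl ring with a fluorine meta to N7, a methylene end C1 joined to N7 by a double bond, and the carbon C5. N7 is drawn with a formal positive charge and C5 with a formal negative charge. C5 bears one hydrogen and a vinyl group, whose inner carbon is C9 and whose methylene end is C6. The atoms C1, N7, C5, C9 and C6 form an open chain with a methylene group at each terminus, and the aryl ring is a branch at N7.

What does the step make of this chain? The product is `Fc1cccc([N:7]2[CH:5]=[CH:9][CH2:6][CH2:1]2)c1`. As drawn, from left to right, this step is a 1,5-electrocyclisation of a C-vinyl azomethine ylide.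

Which bonds change? One bond forms: C1-C6, between the two methylene ends of the chain. N7-C1 drops to a single bond. C9-C6 drops to a single bond. C5-C9 rises to a double bond. No bond of the aryl ring stands among those that change.

What is new in the product? The new bond closes a five-membered ring of N7, C5, C9, C6 and C1, and the one double bond of that ring lies between C5 and C9. N7 now bears three single bonds and no formal charge, and C5 has lost its formal charge as well. C1 and C6 are ring methylene groups, and C5 and C9 each bear one hydrogen.

On geometries from B3LYP-D3(BJ)/def2-SVP throughout: electronic energies in the gas phase, with barriers from the reactant at its lowest located minimum. Between B3LYP/def2-SVP and B3LYP-D3(BJ)/def2-SVP this step's barrier moves by -1.0 kcal/mol: from 9.7 kcal/mol to 8.7 kcal/mol. Among the 49 steps of its class computed alike the median move is -0.5 kcal/mol; between -1.0 kcal/mol and +0.1 kcal/mol lie eight of ten: this step lies at the lower edge of that span. Between B3LYP/def2-SVP and B3LYP-D3(BJ)/def2-SVP the class's median move is small, -0.5 kcal/mol: on a next step of this class computed alike it is the allowance that counts: 0.6 kcal/mol around the barrier at B3LYP/def2-SVP with the median added, as in eight of ten or more of these steps. For this step the sum is 9.2 kcal/mol and the barrier at B3LYP-D3(BJ)/def2-SVP 8.7 kcal/mol: 0.5 kcal/mol apart, within the allowance; with nothing added the two barriers lie 1.0 kcal/mol apart; this step is itself among the 49 steps counted.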